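Which number is the barrier of this step, when I keep finding several for the same saddle point?

Several numbers can be correct for one saddle point, so let us build them up patiently from the structures. Start with the drawing: `c1csc([C:8]#[N+:6][O-:7])c1.C/[CH:4]=[CH:1]/CC#N>>C[C@H:4]1[O:7][N:6]=[C:8](c2cccs2)[C@@H:1]1CC#N`. In the first molecule, C8 carries the thiophene ring and is bound to N6, and N6 is bound to O7. N6 bears a formal positive charge and O7 a formal negative one. In the second molecule, C4 carries a methyl group, and C1 carries a methylene group that ends in the cyano group. C1 and C4 are joined by the double bond.

Now read across the arrow. C8-C1 forms and O7-C4 forms. C1-C4 drops to a single bond. C8-N6 is drawn triple on the left and double on the right. C1, C4, O7, N6 and C8 now make a ring of five atoms. As drawn, from left to right, this step is a 1,3-dipolar cycloaddition of a nitrile oxide to an alkene.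

Three questions are open. How high is the saddle point between these two ends? From which minimum is that height counted? And how does the number respond when only the method for the energy changes?

Unless something else is named, barriers are counted from the separated molecules and given in electronic energy, in the gas phase, at ωB97M-V/def2-TZVP//B3LYP-D3(BJ)/def2-SVP. For this step, the calculation gives a barrier of 14.2 kcal/mol at ωB97M-V/def2-TZVP//B3LYP-D3(BJ)/def2-SVP in the gas phase, in electronic energy, above the separated molecules.

The two partners also form a complex, and that minimum is a starting point of its own. From there, the same saddle point has a barrier of 20.1 kcal/mol at ωB97M-V/def2-TZVP//B3LYP-D3(BJ)/def2-SVP in the gas phase, in electronic energy, above the complex of the two partners. How far apart do the two starting points lie with the method that produced the geometries? Counted from the complex of the two partners the barrier in electronic energy at B3LYP-D3(BJ)/def2-SVP in the gas phase is 7.9 kcal/mol higher than counted from the separated molecules. The depth of the complex is no sharp number here: in a double-zeta basis close partners borrow each other's basis functions, and that lowers both the complex and the transition state by a few kcal/mol against the separated molecules.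

Now hold every structure still and change the method alone. Keeping the structures of the saddle point and of the minima on both sides as B3LYP-D3(BJ)/def2-SVP gave them, the barrier in electronic energy above the separated molecules in the gas phase is 9.7 kcal/mol at B3LYP-D3(BJ)/def2-SVP, 13.5 kcal/mol at M06-2X/6-31G(d), 10.3 kcal/mol at PBE0-D3(BJ)/def2-SVP, 17.1 kcal/mol at ωB97X-D/def2-TZVP and 14.2 kcal/mol at ωB97M-V/def2-TZVP.

Each shift can also be taken on its own, against the method that produced the geometries. To begin, from B3LYP-D3(BJ)/def2-SVP to M06-2X/6-31G(d)//B3LYP-D3(BJ)/def2-SVP the barrier, counted from the separated molecules, rises by 3.8 kcal/mol; both barriers are in electronic energy in the gas phase. In the next comparison, from B3LYP-D3(BJ)/def2-SVP to PBE0-D3(BJ)/def2-SVP//B3LYP-D3(BJ)/def2-SVP the barrier, counted from the separated molecules, moves by 0.6 kcal/mol: the two values count as about the same; both barriers are in electronic energy in the gas phase. Finally, from B3LYP-D3(BJ)/def2-SVP to ωB97X-D/def2-TZVP//B3LYP-D3(BJ)/def2-SVP the barrier, counted from the separated molecules, rises by 7.4 kcal/mol; both barriers are in electronic energy in the gas phase.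

Where does the step lead? The step shows a -33.9 kcal/mol reaction energy at B3LYP-D3(BJ)/def2-SVP in the gas phase, in electronic energy, between the minima at the two ends of the path. The path has a -42.9 kcal/mol reaction energy at ωB97M-V/def2-TZVP//B3LYP-D3(BJ)/def2-SVP in the gas phase, in electronic energy, between the minima at the two ends of the path.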